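The bridged lactone `CO[C@:2]12[CH:10]=[CH:6][C@H:5]([C:3](=O)[O:8]1)[C:7](C(F)(F)F)=[CH:9]2` carries a methoxy group on C2, the carbon that also holds the ring oxygen O8, and a trifluoromethyl group on C7. Its partner `CO[C@@:2]12[CH:10]=[CH:6][C@@H:5]([C:3](=O)[O:8]1)[C:7](C)=[CH:9]2` has a methyl group at that position. The step as drawn is `CO[C@:2]12[CH:10]=[CH:6][C@H:5]([C:3](=O)[O:8]1)[C:7](C(F)(F)F)=[CH:9]2>>CO[c:2]1[cH:10][cH:6][cH:5][c:7](C(F)(F)F)[cH:9]1.O=[C:3]=[O:8]`: C5-C3 and C2-O8 break, carbon dioxide leaves, and the remaining carbon ring becomes a benzene ring. The varied group stands on an atom outside both breaking bonds. C7 is bonded directly to C5, one end of C5-C3, and it reaches C2, one end of C2-O8, through C9.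

From these structures the forecaster reasoned that C2-O8 should stretch ahead of C5-C3. The forecaster argued that C2 would take on positive charge shared with the methoxy oxygen. That charge should also reach C7 through C9. A methyl group on C7 would welcome that charge, and a trifluoromethyl group would resist it. The forecaster thought that a trifluoromethyl group might help a negative charge on C5, but it judged this the smaller effect. The forecaster concluded that the methyl member would have the lower barrier, and it guessed at the size of the gap.

Unless something else is named, an energy here is an electronic energy at ωB97M-V/def2-TZVP on geometries from B3LYP-D3(BJ)/def2-SVP in the gas phase and a barrier is counted from the reactant at its lowest located minimum. On the direction of the effect, the blind forecast that the methyl member would have the lower barrier holds: the barrier in electronic energy above the reactant at its lowest located minimum at ωB97M-V/def2-TZVP//B3LYP-D3(BJ)/def2-SVP in the gas phase for the trifluoromethyl member, 11.6 kcal/mol, is higher than that for the methyl member, 10.2 kcal/mol. The blind forecast of 2.5 kcal/mol for the gap by which the methyl member would lie below the other, both barriers taken in electronic energy above the reactant at its lowest located minimum at ωB97M-V/def2-TZVP//B3LYP-D3(BJ)/def2-SVP in the gas phase, came out 1.1 kcal/mol too large, which counts as a hit. In the calculation, the barrier in electronic energy above the reactant at its lowest located minimum at ωB97M-V/def2-TZVP//B3LYP-D3(BJ)/def2-SVP in the gas phase of the methyl member lies 1.4 kcal/mol below that of the trifluoromethyl member.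

The next question is how the two breaking bonds stand relative to each other at each transition state. By bond order is meant the Wiberg bond order in the IAO basis, by charge the IAO charge, at B3LYP-D3(BJ)/def2-SVP. At the transition state of the trifluoromethyl member, C5-C3 is less advanced than C2-O8. For the other member, at the transition state of the methyl member, C5-C3 is less advanced than C2-O8. Along the path, the transition state is early in both members. Across the pair, the two members are about the same in the share of its change in bond order that C5-C3 has made, the share of its change in bond order that C2-O8 has made, the charge on C5, the charge on C2, the charge on O8 and the charge on C3, all at the transition state.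

The step ends in `CO[c:2]1[cH:10][cH:6][cH:5][c:7](C(F)(F)F)[cH:9]1` and `CO[c:2]1[cH:10][cH:6][cH:5][c:7](C)[cH:9]1`, each beside carbon dioxide. In both rings the methoxy group and the varied group stand on C2 and C7, with C9 between them. For these two ends of the path, the reaction energy in electronic energy between the separate, relaxed molecules of the two sides at ωB97M-V/def2-TZVP//B3LYP-D3(BJ)/def2-SVP in the gas phase for the trifluoromethyl member, -42.8 kcal/mol, is lower than that for the methyl member, -39.8 kcal/mol. Finally, the barrier in electronic energy above the reactant at its lowest located minimum at B3LYP-D3(BJ)/def2-SVP in the gas phase for the trifluoromethyl member, 7.2 kcal/mol, and that for the methyl member, 6.4 kcal/mol, are about the same.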